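Which bonds change in this step, and what do its barrier and its class allow for a next step of that class? The drawing `[CH:9]#[N+:6][CH2-:2].CC(C)OC[C:1]#[CH:5]>>CC(C)OC[C:1]1=[CH:5][CH2:2][N:6]=[CH:9]1` puts one hydrogen on C9, two hydrogens on C2, one hydrogen on C5 and an isopropoxymethyl group on C1. As drawn, from left to right, this step is a 1,3-dipolar cycloaddition of a nitrile ylide to an alkyne. In the ylide `[CH:9]#[N+:6][CH2-:2]`, N6 stands between C9 and C2: it carries the formal positive charge and a triple bond to C9, and C2, a methylene end, carries the formal negative charge. In the alkyne `[CH:5]#[C:1]COC(C)C`, C1 and C5 are the two ends of the triple bond C1-C5, and the ether oxygen stands on the methylene attached to C1, with an isopropyl group as its other substituent. Two bonds form: C9-C1 joins the methine carbon of the ylide to the internal alkyne carbon, and C2-C5 joins the methylene end to the terminal alkyne carbon. The product `CC(C)OC[C:1]1=[CH:5][CH2:2][N:6]=[CH:9]1` holds a new five-membered ring. In that ring C1-C5 is drawn as a double bond, C1 bears the isopropoxymethyl group, C2 is a methylene between C5 and N6, and N6 is uncharged, with a double bond to C9. The geometries come from B3LYP-D3(BJ)/def2-SVP; the barriers, electronic energies in the gas phase, count from the separated molecules. This step's barrier reads 9.7 kcal/mol at B3LYP/def2-SVP and 4.7 kcal/mol at B3LYP-D3(BJ)/def2-SVP, a move by -5.0 kcal/mol. Among the 143 steps of its class computed alike the median move is -6.3 kcal/mol; between -9.1 kcal/mol and -5.2 kcal/mol lie eight of ten: this step lies over the upper end of that span. For a next step computed alike expect the barrier at B3LYP-D3(BJ)/def2-SVP within 2.8 kcal/mol of its barrier at B3LYP/def2-SVP plus the class's median: it held in eight of ten or more of these steps. This step's own two misses: 5.0 kcal/mol with nothing added, 1.3 kcal/mol with the median added (3.4 kcal/mol against 4.7 kcal/mol); the second is within the allowance; the allowance is the greater distance from the median to an end of the span, so a step past the end nearer the median may still lie within it. The 143 steps counted include this step.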